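`Fc1ccc(-c2cccc[n:2]2)cc1.[CH2:4]1[O:3][O:9]1`

Three bonds need your attention today, N2-O3, O3-O9 and O3-C4, and you can find each of them in the reaction as drawn: `Fc1ccc(-c2cccc[n:2]2)cc1.[CH2:4]1[O:3][O:9]1>>Fc1ccc(-c2cccc[n+:2]2[O-:3])cc1.[CH2:4]=[O:9]`. The step drawn here, read from left to right, is an oxidation of a pyridine at nitrogen to its N-oxide by a dioxirane.

What are the two molecules? On the left you have a six-membered pyridine ring, with N2 as its ring nitrogen and no formal charge on that atom. N2 has two ring carbons as neighbours. One of these carbons carries a phenyl ring, and that phenyl ring has a fluorine para to the bond joining the two rings. The partner is a three-membered ring of C4, O3 and O9, with two hydrogens on C4.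

What has to happen at O3? In that ring, O3 is bonded to O9 and to C4. The N2-O3 bond forms, the O3-O9 bond breaks and the O3-C4 bond breaks, all in the same step.

What do you have on the right? O3 is now bonded to N2 alone and carries a formal negative charge, while N2 bears a formal positive charge. The second product is formaldehyde: the three-membered ring is gone, and O9-C4 rises to a double bond.

Geometries from B3LYP-D3(BJ)/def2-SVP; on them electronic energies in the gas phase, barriers from the separated molecules. At B3LYP-D3(BJ)/def2-SVP this step's barrier is 9.0 kcal/mol, at ωB97M-V/def2-TZVP 20.0 kcal/mol: a move by +11.0 kcal/mol. In its class the 33 steps computed alike have a median move of +11.1 kcal/mol; the middle eight tenths reach from +10.6 kcal/mol to +11.9 kcal/mol: this step lies inside that span. The barrier at ωB97M-V/def2-TZVP of a next step computed alike is estimated by its barrier at B3LYP-D3(BJ)/def2-SVP with the class's median added, give or take 0.8 kcal/mol: among the steps counted the allowance covered eight of ten or more. With no median added, this step's two barriers, 9.0 kcal/mol and 20.0 kcal/mol, are 11.0 kcal/mol apart; once the median is added the distance is 0.1 kcal/mol (the sum: 20.1 kcal/mol): within the allowance. This step is not among the 33 steps counted.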